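For the step `C[N+:8](=[CH2:4])[CH2-:9].CCOC[C:1]#[CH:2]>>CCOC[C:1]1=[CH:2][CH2:4][N:8](C)[CH2:9]1`, which bonds change, how high is the barrier, and how far along is the transition state?

On seeing these structures the forecaster reasoned that a three-atom dipole would add across the triple bond to close a five-membered ring. The step drawn here, read from left to right, is a 1,3-dipolar cycloaddition of an azomethine ylide to an alkyne. Partner A is `[CH2:4]=[N+:8]([CH2-:9])C`, which bears C4, N8 and C9, and partner B is `[CH:2]#[C:1]COCC`, which bears C1 and C2.

Partner A has three atoms in a row: C4, N8 and C9. N8 carries a methyl group and the positive charge, C9 carries the negative charge, and C4 is drawn double to N8. Partner B is a terminal alkyne in which C2 carries a hydrogen and C1 carries the ethoxymethyl chain. Two bonds form in the step, C4-C2 and C9-C1. C4-N8 is drawn double in partner A and single in the product, and C2-C1 is drawn triple in partner B and double in the product. The product ring runs C1, C2, C4, N8, C9 and back to C1, so it has five atoms, with the methyl group on N8 and the chain on C1.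

The forecaster reasoned that partner A was very high in energy and nucleophilic at both C4 and C9. The forecaster argued that this should ease the addition although partner B carries no conjugating acceptor. It judged the ether-bearing methylene on C1 to be a weak perturbation. It concluded that such a perturbation should leave the barrier set by the reactivity of partner A.

The forecaster reasoned that partner A was symmetric about N8, so any difference between the two new bonds should come from the alkyne. The forecaster argued that C2 was unsubstituted and more exposed, so the bond to it should be the more advanced. That would make C4-C2 somewhat shorter than C9-C1 at the transition state. A weak substituent effect should keep the difference slight.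

The forecaster expected two strong new sigma bonds and the release of the instability of partner A to make the step strongly exothermic. It concluded that the transition state should sit early with both forming bonds still long.

Turning to the calculation, what follows is electronic energy at ωB97M-V/def2-TZVP on geometries from B3LYP-D3(BJ)/def2-SVP in the gas phase, with each barrier counted from the complex of the two partners, wherever nothing else is named. The calculation gives a barrier of 2.3 kcal/mol at ωB97M-V/def2-TZVP//B3LYP-D3(BJ)/def2-SVP in the gas phase, in electronic energy, above the complex of the two partners. The blind forecast of 12.0 kcal/mol for the barrier in electronic energy above the complex of the two partners at ωB97M-V/def2-TZVP//B3LYP-D3(BJ)/def2-SVP in the gas phase lies 9.7 kcal/mol over the calculated value. The step also comes with a -83.5 kcal/mol reaction energy at ωB97M-V/def2-TZVP//B3LYP-D3(BJ)/def2-SVP in the gas phase, in electronic energy, between the minima at the two ends of the path.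

Next come the frontier orbitals. Partner A brings the HOMO of partner A at -4.2 eV at B3LYP-D3(BJ)/def2-SVP and the LUMO of partner A at 0.0 eV at B3LYP-D3(BJ)/def2-SVP. Partner B brings the HOMO of partner B at -7.2 eV at B3LYP-D3(BJ)/def2-SVP and the LUMO of partner B at 0.6 eV at B3LYP-D3(BJ)/def2-SVP. The gap from the HOMO of partner A to the LUMO of partner B at B3LYP-D3(BJ)/def2-SVP, 4.8 eV, is smaller than the gap from the HOMO of partner B to the LUMO of partner A at B3LYP-D3(BJ)/def2-SVP, 7.2 eV.

For what comes next, by bond order is meant the Wiberg bond order in the IAO basis, by charge the IAO charge, at B3LYP-D3(BJ)/def2-SVP. Charge transfer between the partners is the following question. Partner A has given up 0.13 e of charge at the transition state, and partner B has taken up 0.13 e of charge at the transition state.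

What does it cost to bring each partner to its shape at the saddle point? The electronic distortion energy of partner B at B3LYP-D3(BJ)/def2-SVP in the gas phase, 5.3 kcal/mol, is larger than that of partner A, 3.3 kcal/mol. Set against that cost stands an electronic interaction energy of -12.1 kcal/mol between the two distorted partners at the transition state at B3LYP-D3(BJ)/def2-SVP in the gas phase.

Now the geometry of the forming bonds. The optimised structure has C4-C2 measuring 2.55 Å at the transition state. The forecast of 2.22 Å for C4-C2 is 0.33 Å shorter than the calculated value. For the other new bond, the structure has C9-C1 measuring 2.57 Å. Concerning this second distance, the forecast of 2.38 Å for C9-C1 is 0.19 Å shorter than the calculated value. The end of the path shows C4-C2 measuring 1.50 Å at the product end of the path and C9-C1 measuring 1.51 Å.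

The same saddle point can be described by its bond orders. The two new contacts have a C4-C2 bond order of 0.19 at the transition state and a C9-C1 bond order of 0.17. The bonds of the partners stand at a C4-N8 bond order of 1.37, a C2-C1 bond order of 2.67 and an N8-C9 bond order of 1.35.

How far has each new bond come? C4-C2 has covered 15% of the way to its product bond order, and C9-C1 has covered 14% of the way to its product bond order. On average the two forming bonds stand at 15% of their change in bond order, and C4-C2 and C9-C1 are about equally far along at the transition state. On the look of the transition state, the blind forecast that the transition state would be early holds: this is an early transition state.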